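At the reactant end of the path, before any bond has started to change, there are two separate molecules to look at and one product to reach: `CCOC(=O)[N-:7]/[N+:8](C)=[N:6]/C.CC(=O)[C:4]#[CH:5]>>CCOC(=O)[N:7]1[N:8](C)[N:6](C)[CH:5]=[C:4]1C(C)=O`. The step drawn here, read from left to right, is a 1,3-dipolar cycloaddition of an azimine to an alkyne.

Start with the azimine, `CCOC(=O)[N-:7]/[N+:8](C)=[N:6]/C`. Its backbone is a chain of three nitrogen atoms, with N8 in the middle and N7 and N6 at the two ends. N8 carries a methyl group and the formal positive charge. N7 carries the formal negative charge and an ethoxycarbonyl group, with the carbonyl carbon bound directly to N7. N6 carries a methyl group of its own and is joined to N8 by a double bond. None of the three nitrogens carries a hydrogen. The two ends of the chain are plainly different: a methyl group on one, an ethoxycarbonyl group on the other.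

Now the alkyne, `[CH:5]#[C:4]C(C)=O`. Its triple bond runs between C4 and C5. C4 carries an acetyl group, with the ketone carbonyl carbon bound directly to C4. C5 is the terminal carbon and carries one hydrogen. The two alkyne carbons are different as well.

Two bonds form. N6-C5 is a new bond between the methyl-bearing end of the nitrogen chain and the hydrogen-bearing end of the alkyne. N7-C4 is a new bond between the end with the ethoxycarbonyl group and the carbon with the acetyl group. No bond breaks outright. N6-N8 drops to a single bond. C5-C4, a triple bond in the alkyne, is a double bond in the product.

The product, `CCOC(=O)[N:7]1[C:4](C(C)=O)=[CH:5][N:6](C)[N:8]1C`, is a five-membered ring of three nitrogens and two carbons. Going round it from N7, one meets N8, N6, C5 and C4, and then N7 again. The formal charges of the azimine are gone from the drawing, and all three nitrogens are neutral. Every group stays where it was: the ethoxycarbonyl group on N7, a methyl group each on N8 and N6, the acetyl group on C4 and the hydrogen on C5. The ethoxycarbonyl and acetyl groups therefore end up on neighbouring ring atoms.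

How far have the two new bonds come at the saddle point, and where does that place this step among its like?

At B3LYP-D3(BJ)/def2-SVP in the gas phase: electronic energies, counted from the complex of the two partners; a bond's progress is the share made of its change in Wiberg bond order between the path's two ends. The barrier comes to 11.5 kcal/mol, the reaction energy to -56.8 kcal/mol. At the saddle point N6-C5 measures 1.94 Å (bond order 0.44) and N7-C4 measures 2.40 Å (bond order 0.19). At the saddle point the two forming bonds have come 28% of their way on the mean; its class, 158 steps computed alike, has a median of 30%, with eight of ten from 28% to 32%: this step lies at the lower edge of that span, within a point of its end. Of these steps the half with a reaction energy of -51.5 kcal/mol or under has its saddle points at a median of 29%, the other half at 30%: within a point of each other: in this class the two halves do not part; this step is of the more downhill half. Three classes computed alike, in the order of their median reaction energies, each with that median and with the median of how far the bonds have come at its saddle points: this step's own class, 158 steps: -51.5 kcal/mol, 30%; 614 steps of the kind a hetero-Diels-Alder reaction of a diene with a heterodienophile: -15.4 kcal/mol, 43%; 210 steps of the kind a Diels-Alder reaction of an azine with an alkene: -7.0 kcal/mol, 42%. Within 2 points of the median of this step's class: there lie eight of ten or more of its steps, and so much a next step of the class has to allow for. At the more reliable ωB97M-V/def2-TZVP the median reaction energy for the Diels-Alder reaction of an azine with an alkene would be about -13 kcal/mol in place of -7.0 kcal/mol.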